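`CC[C:1]#[N+:5][N-:3]C.CC(=O)[N:2]=[C:6]=O`

Two bonds have to be made here, C1-N2 and N3-C6, and you can find the atoms of each in the reaction as drawn: `CC[C:1]#[N+:5][N-:3]C.CC(=O)[N:2]=[C:6]=O>>CC[c:1]1[n:5][n:3](C)[c:6](=O)[n:2]1C(C)=O`. The step drawn here, read from left to right, is a 1,3-dipolar cycloaddition of a nitrile imine to an isocyanate. Nothing has to be broken outright, and you can check that for yourself: C1 stays joined to N5, N5 stays joined to N3, and N2 stays joined to C6 from one side of the arrow to the other.

You can do the next part with a pencil. Take the nitrile imine, `CC[C:1]#[N+:5][N-:3]C`. C1 carries the ethyl group and is triply bonded to N5, N5 bears the formal positive charge, and N3 bears the formal negative charge along with its methyl group. Now the isocyanate, `CC(=O)[N:2]=[C:6]=O`. N2 carries the acetyl group and is doubly bonded to C6, and C6 is doubly bonded to its oxygen. Write the product next to them, `CC[c:1]1[n:5][n:3](C)[c:6](=O)[n:2]1C(C)=O`, and count round its ring: C1, N5, N3, C6, N2, five atoms in all. So the ethyl group ends up on the ring carbon C1, the methyl group on N3 and the acetyl group on N2, and C6 keeps its oxygen as a carbonyl group.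

You now have what you need to follow the path, and two conventions go with it. Unless the sentence names something else, read every energy as electronic energy at B3LYP-D3(BJ)/def2-SVP in the gas phase and every barrier as measured from the complex of the two partners. Also, charges are IAO charges and bond orders are Wiberg bond orders in the IAO basis.

Put your eye on the pairs C1 and N2, N3 and C6. The point at 1% of the stretch of the path in which the bonds change has an electronic energy at B3LYP-D3(BJ)/def2-SVP in the gas phase of 7.7 kcal/mol above the complex of the two partners, with 3.00 Å for C1-N2 (bond order 0.01), 2.33 Å for N3-C6 (0.13).

Where does the transition state lie on that stretch? The transition state comes at 16% of the stretch of the path in which the bonds change. How far have the forming bonds come at that spot? At the transition state the two forming bonds stand, on average, at 12% of their change in bond order; under 40% counts as early and over 60% as late, so it is early; the per cent of the stretch measures something else, the place on the way. How high is the climb to it? The calculation gives a barrier of 8.4 kcal/mol above the complex of the two partners, in electronic energy at B3LYP-D3(BJ)/def2-SVP in the gas phase. Beside it stands a barrier of 8.2 kcal/mol above the complex of the two partners, in electronic energy at ωB97M-V/def2-TZVP//B3LYP-D3(BJ)/def2-SVP in the gas phase.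

Which of C1-N2 and N3-C6 has come further at the transition state? N3-C6 is further along than C1-N2 at the transition state. And do these two bonds change together, or one after the other? Along the path C1-N2 lags behind N3-C6. Bond by bond, N3-C6 has made half of its change by 37% of the stretch of the path in which the bonds change, and C1-N2 has made half of its change by 71% of that stretch. Seen whole, along the path the bonds change in one stage.

Take C1-N2 and N3-C6 once more. The point at 99% of the stretch of the path in which the bonds change has an electronic energy at B3LYP-D3(BJ)/def2-SVP in the gas phase of 53.3 kcal/mol below the complex of the two partners, with 1.55 Å for C1-N2 (bond order 1.00), 1.38 Å for N3-C6 (1.12). At 99% of that stretch the path is not yet at its end: the energy there lies 19.4 kcal/mol above the minimum at the product end of the path. The step comes with a -72.7 kcal/mol reaction energy between the minima at the two ends of the path, in electronic energy at B3LYP-D3(BJ)/def2-SVP in the gas phase.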